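`CN1CCc2nc(C(=O)N[C@@H]3C[C@@H](C(=O)N(C)C)CC[C@@H]3NC(=O)[c:1]3[nH]c4cnc(Cl)cc4[cH:4]3)sc2C1.[CH3:3]`

Here is the step, and the two bonds you watch are C4-C3 and C1-C4: `CN1CCc2nc(C(=O)N[C@@H]3C[C@@H](C(=O)N(C)C)CC[C@@H]3NC(=O)[c:1]3[nH]c4cnc(Cl)cc4[cH:4]3)sc2C1.[CH3:3]>>CN1CCc2nc(C(=O)N[C@@H]3C[C@@H](C(=O)N(C)C)CC[C@@H]3NC(=O)[C:1]3Nc4cnc(Cl)cc4[C@@H:4]3[CH3:3])sc2C1`. What has to be made, and what has to be broken? C4-C3 forms, and it is the one new bond you can read off the drawing; nothing breaks. C1-C4 turns into a single bond.

Which groups stand on these atoms? C3 is the carbon of the methyl radical, with three hydrogens and nothing else. C4 carries one hydrogen in the substrate. Its neighbour C1 carries the ring nitrogen, with that nitrogen's hydrogen, and the amide group that ties this ring to the rest of the molecule. Both atoms belong to the five-membered ring, which is fused to a six-membered ring bearing a chlorine and a ring nitrogen. In the product, C4 bears its hydrogen and the new methyl group, and C1 is drawn with three bonds and the unpaired electron.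

The step is an addition of a small carbon radical to a carbon of a five-membered aromatic ring.

So, how far apart are C3 and C4 in the transition state, and how long is C1-C4 there? The saddle point has a C4-C3 separation of 2.26 Å at the saddle and a C1-C4 distance of 1.39 Å at the saddle. Beside these stand a C1-C4 distance of 1.36 Å in the path's first minimum, and a C1-C4 distance of 1.50 Å at the path's end with C4-C3 of length 1.53 Å at the product end.

What is the barrier, and where does the step finish? For the energies, barriers count from the separate molecules, as gas-phase electronic energy. Geometries and energies were obtained with a neural network potential, OrbMol v2. The climb comes out as a 5.7 kcal/mol barrier. The step closes with a -28.2 kcal/mol reaction energy between the separated, relaxed molecules of the two sides. The barrier comes from a single starting conformer. The potential aims to copy ωB97M-V with def2-TZVPD. The energy of the separated reactants was raised by four tenths of a kcal/mol, to agree with DFT on steps of this kind.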